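In `CC(=O)c1cccc(/[N:4]=[CH:2]/[CH:8]=[C:9](C)[CH3:6])c1>>CC(=O)c1cccc([NH:4]/[CH:2]=[CH:8]\[C:9](C)=[CH2:6])c1`, the nitrogen N4 bears a benzene ring with an acetyl group meta to it, and the imine carbon C2 bears one hydrogen and C8. As drawn, from left to right, this step is a [1,5] sigmatropic shift of hydrogen from a methyl group, cis to the imine carbon and facing the lone pair of nitrogen, to the nitrogen of a 1-azadiene, giving a dienamine. C8 bears one hydrogen and is double-bonded to C9, which carries two methyl groups. One of these methyl groups is C6, with three hydrogens, among them H6, the hydrogen that migrates. Across the C2-N4 double bond the benzene ring and C8 stand trans. The atoms N4, C2, C8, C9 and C6 form a chain of five, with the lone pair of N4 at one end and H6 on C6 at the other. The two structures are isomers of each other, with no formal charge on any atom. H6-C6 breaks and H6-N4 forms. In the same step, C2-N4 drops to a single bond, C8-C2 rises to a double bond, C9-C8 drops to a single bond and C6-C9 rises to a double bond. New in the product are the H6-N4 bond, on a nitrogen that now bears H6, the benzene ring and C2 through single bonds; a terminal methylene group at C6, double-bonded to C9; and the C8-C2 double bond, across which N4 and C9 stand cis. The geometries come from B3LYP-D3(BJ)/def2-SVP; the barriers, electronic energies in the gas phase, count from the reactant at its lowest located minimum. This step's barrier reads 26.1 kcal/mol at B3LYP/def2-SVP and 25.5 kcal/mol at B3LYP-D3(BJ)/def2-SVP, a move by -0.6 kcal/mol. Among the 193 steps of its class computed alike the median move is -0.7 kcal/mol; between -1.4 kcal/mol and -0.4 kcal/mol lie eight of ten: this step lies inside that span. Take the barrier at B3LYP/def2-SVP of a next step computed alike and add the median of its class; the barrier at B3LYP-D3(BJ)/def2-SVP should lie within 0.7 kcal/mol of that: eight of ten or more of the counted steps lay inside. If nothing is added, this step's barrier at B3LYP/def2-SVP is 0.6 kcal/mol off the one at B3LYP-D3(BJ)/def2-SVP; the class's median added gives a sum of 25.4 kcal/mol, 0.1 kcal/mol away: within the allowance. This step is itself among the 193 steps counted.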